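Start with the groups that sit on and next to the reacting atoms, as drawn: `C[SiH:5](C)[CH2:8]/[CH:6]=[CH:2]/c1ccc(F)cc1>>C[SiH:5](C)[C@@H:2](c1ccc(F)cc1)[CH:6]=[CH2:8]`.

The step drawn here, read from left to right, is a 1,3-silyl shift of an allylsilane.

What does the reactant hold? The silicon, Si5, carries two methyl groups and one hydrogen, and its fourth bond goes to the methylene carbon C8. C8 is joined to C6, and C6 is the near end of a carbon-carbon double bond drawn trans. What sits at the far end of that double bond? You find C2 there, bearing one hydrogen and a phenyl ring with a fluorine para to the point of attachment. C6 bears one hydrogen beside its two carbon neighbours. So you can read the reacting atoms as a chain of four: Si5, C8, C6, C2, with the aryl ring hanging from the last of them.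

Which bonds change? Si5-C2 forms, and Si5-C8 breaks. C8-C6 rises to a double bond, and C6-C2 drops to a single bond. The two methyl groups and the hydrogen stay on silicon, the fluorinated ring stays on C2, and no bond to any of them changes.

And what is new in the product? C2 now bears the silicon, its hydrogen, the aryl ring and a vinyl group made of C6 and C8. With four different groups on it, C2 is a stereocentre, and the product is drawn as a single enantiomer.

Electronic energies in the gas phase, barriers from the reactant at its lowest located minimum; both levels on geometries from B3LYP-D3(BJ)/def2-SVP.

This step's barrier is 46.6 kcal/mol at M06-2X/def2-TZVP and 48.2 kcal/mol at ωB97M-V/def2-TZVP: it moves by +1.6 kcal/mol.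

Over 34 steps of the class, computed alike, that change has a median of +1.5 kcal/mol; its middle eight tenths run from +1.1 kcal/mol to +1.9 kcal/mol: this step lies inside that span.

What to allow for on a next step of this class computed alike: 0.4 kcal/mol around the barrier at M06-2X/def2-TZVP with the class's median added, as in eight of ten or more of these steps.

On this step itself 46.6 kcal/mol with the median added gives 48.1 kcal/mol, 0.1 kcal/mol from the 48.2 kcal/mol at ωB97M-V/def2-TZVP: within that allowance.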